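Start with the groups at the reacting atoms in `CO[CH:1]=[C:7]=O.BrC=[C:8]=[O:2]>>CO[C@H:1]1[C:7](=O)[O:2]/[C:8]1=C\Br`: C1 carries a methoxy group and a hydrogen, and the carbon next to C8 carries a bromine and a hydrogen. The step drawn here, read from left to right, is a [2+2] cycloaddition of two ketenes to a 4-alkylidene beta-lactone (the diketene type). What are the two molecules on the left? One is methoxyketene, with C1 doubly bonded to its ketene carbon C7; the other is bromoketene, with C8 as its ketene carbon, doubly bonded to O2. And on the right? You have a single molecule that holds a ring of four atoms, three carbons and one oxygen. Which bonds are new? C1-C8 forms, and C7-O2 forms. Which are gone? C1-C7 drops to a single bond, and C8-O2 drops to a single bond. What else do you see in the product? C7 is now the lactone carbonyl carbon, C1 is a stereocentre drawn with one configuration, and the double bond from C8 to the bromine-bearing carbon lies outside the ring, drawn with one geometry. Only the level of the energy changes: the geometries are those of B3LYP-D3(BJ)/def2-SVP; by reaction energy is meant the difference between the separate, relaxed molecules of the two sides; electronic energies in the gas phase are used throughout. The reaction energy of this step is -40.9 kcal/mol at B3LYP-D3(BJ)/def2-SVP, -35.0 kcal/mol at B3LYP-D3(BJ)/def2-TZVP: the reaction energy shifts by +5.9 kcal/mol. Within the class, over 134 counted steps, the shift has a median of +6.4 kcal/mol, eight of ten from +5.9 kcal/mol to +7.2 kcal/mol; this step is not among those counted; it lies at the lower end of that span. With a further step of this class in hand, the estimate of the reaction energy at B3LYP-D3(BJ)/def2-TZVP is the value at B3LYP-D3(BJ)/def2-SVP plus 6.4 kcal/mol, usually to within 0.8 kcal/mol, that span's farthest reach from its median; what the margin covers is the shift's spread among the counted steps, not the error of either level. This step by the rule: -40.9 kcal/mol plus 6.4 kcal/mol comes to -34.5 kcal/mol; the calculation at B3LYP-D3(BJ)/def2-TZVP has -35.0 kcal/mol; 0.5 kcal/mol apart, inside the margin.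

How often such an estimate holds was counted on some computed cases of the class; for further cases it may hold less often.

With the geometries unchanged, a better level, ωB97M-V/def2-TZVP, gives this step a reaction energy of -41.5 kcal/mol.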